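Which groups sit on the reacting atoms? The reaction as drawn is `CCOc1ccc(/[N:5]=[C:7](\C)[N:1]=[N+:3]=[N-:9])cc1>>CCOc1ccc(-[n:5]2[c:7](C)[n:1][n:3][n:9]2)cc1`. N5 carries an aryl ring with an ethoxy group para to it, and C7 carries a methyl group. N5 and C7 share a double bond in the reactant, and C7 is joined by a single bond to N1. That atom is the inner end of an azide chain that runs on through N3 to the terminal N9.

What does the product need? As drawn, it has a five-membered ring of one carbon and four nitrogens, with an aryl substituent on one ring nitrogen and a methyl group on the ring carbon.

Which bond closes that ring? The five atoms N5, C7, N1, N3 and N9 already form one open chain in the reactant, and N5 and N9 are its two ends. One new bond is enough: N5-N9 forms. No bond breaks and no hydrogen moves. N9 goes from one neighbour to two, and N5 from two neighbours to three. N1 and N3 keep the neighbours they had.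

Where does the double bond of the reactant go? N5-C7 drops to a single bond, and C7-N1 gains double-bond character, so the double bond shifts one position along the chain. The azide's formal charges, plus on N3 and minus on N9, are gone from the product as drawn, which carries no formal charge at all. The ethoxy group and the methyl group stay as they are on both sides of the arrow.

How high is the barrier to this closure?

Energies are electronic, at B3LYP-D3(BJ)/def2-SVP; the barrier is counted from the minimum at the reactant end of the path; each number in a solvent rests on single points at the gas-phase geometries and is set against the gas phase; 0.5 kcal/mol or less counts as about the same.

The calculation finds a barrier of 13.6 kcal/mol in the gas phase.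

In acetonitrile the conductor-like model lowers the barrier by 0.7 kcal/mol and SMD lowers it by 1.3 kcal/mol.

In toluene the conductor-like model lowers the barrier by 0.3 kcal/mol and SMD lowers it by 1.0 kcal/mol: the first counts as about the same as in the gas phase.

Between the two solvents in the conductor-like model the barrier differs by 0.4 kcal/mol, which counts as about the same.

By charge is meant the IAO charge.

The labelled atoms are the imine nitrogen N5, the carbon C7 and the three azide nitrogens N1, N3 and N9; at them N5-N9 forms, N5-C7 drops to a single bond and C7-N1 gains double-bond character.

The labelled atoms bear 0.26 e less charge, whatever its sign, at the transition state than at the reactant end of the path.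

In every 100 steps computed alike whose labelled atoms bear over 0.10 e less charge, signs aside, at the transition state, acetonitrile in the conductor-like model lowers the barrier in 31, raises it in 34 and leaves it about the same in 35: this step belongs to the 31 with the lower barrier; in SMD acetonitrile lowers this step's barrier.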